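`C[N+:6](C)([C@H:2](CC#N)[CH3:5])[O-:9]`

H5-O9 forms, and H5-C5 and C2-N6 break, all in this one drawing: `C[N+:6](C)([C@H:2](CC#N)[CH3:5])[O-:9]>>N#CC[CH:2]=[CH2:5].C[N:6](C)[OH:9]`. The step drawn here, read from left to right, is a Cope elimination.

On the left stands one molecule, `[CH3:5][C@@H:2](CC#N)[N+:6](C)(C)[O-:9]`, a tertiary amine oxide. Its nitrogen, N6, carries a formal positive charge, and its oxygen, O9, carries a formal negative charge. C2 is a stereocentre with a cyanomethyl group on it, and C5 is the carbon of a methyl group, with H5 as one of its three hydrogens. On the right stand two molecules. One is `[CH2:5]=[CH:2]CC#N`, an alkene with a cyano group at the end of its chain. The other is `C[N:6](C)[OH:9]`, a neutral hydroxylamine, with no formal charge left on N6 or O9. The new bond makes O9 the oxygen of a hydroxyl group. The loss of the bond between carbon and nitrogen parts the nitrile fragment from the nitrogen fragment. C5-C2 rises to a double bond, with C5 as the methylene end of the alkene, and C2 is a stereocentre no longer.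

A reaction energy here is the product side's energy less the reactant side's, taken between the separate, relaxed molecules of the two sides; in this class one molecule becomes two; the geometries, the harmonic frequencies and the energies all come from one level, B3LYP-D3(BJ)/def2-SVP in the gas phase. This step's reaction energy is 9.6 kcal/mol in electronic energy and 6.0 kcal/mol with zero-point energy: a correction of -3.6 kcal/mol. Every vibration keeps some energy even at absolute zero, its zero-point energy; where one molecule splits, some of its vibrations turn into translation and rotation of the two parts, which takes from the product side's zero-point energy. Class aside, over 8,144 computed steps in which one molecule becomes two, none larger than 24 non-hydrogen atoms, -3.8 kcal/mol is the median correction, and from -5.0 kcal/mol to -2.4 kcal/mol lie four in five; for a step whose class is not counted, that gives: electronic reaction energy less 3.8 kcal/mol, margin 1.4 kcal/mol. Among 66 counted steps of this class the median correction is -4.0 kcal/mol; -4.3 kcal/mol to -3.6 kcal/mol holds four in five; this step lies at the upper end of that range. To estimate the reaction energy with zero-point energy of a further step of this class, take 4.0 kcal/mol off its electronic reaction energy and allow 0.4 kcal/mol (how far that range reaches from its median); neither margin says how accurate a reaction energy is at this level: each measures the spread of the correction. Here the rule by the count of molecules yields 5.8 kcal/mol and the calculation 6.0 kcal/mol: a gap of 0.2 kcal/mol, inside that rule's margin of 1.4 kcal/mol. The class's rule, worked likewise: 9.6 kcal/mol less 4.0 kcal/mol gives 5.6 kcal/mol, 0.4 kcal/mol from the computed 6.0 kcal/mol, inside the class's margin of 0.4 kcal/mol; of the two the rule by the count of molecules lands nearer.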